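At the reactant end of the path, the tetrazole `COC(=O)CC[c:4]1[n:7][n:2][n:1](C)[n:3]1` is a closed five-membered ring. Its ring atoms, in sequence, are C4, N7, N2, N1 and N3, and N3 closes the ring back to C4. C4 carries a chain of two methylene units that ends in a methyl ester group, and N1 carries a methyl group. The step under discussion is drawn as `COC(=O)CC[c:4]1[n:7][n:2][n:1](C)[n:3]1>>COC(=O)CC[C:4]#[N+:3][N-:1]C.[N:7]#[N:2]`. The step drawn here, read from left to right, is a loss of dinitrogen from a 2,5-disubstituted tetrazole to a nitrile imine.

Setting the two sides of that drawing against each other shows what has to happen to the ring. Two ring bonds break, C4-N7 and N1-N2. They lie on either side of the N2-N7 pair, so that pair leaves as one molecule of dinitrogen, `N#N`, which is drawn with a triple bond. The remaining atoms form the open chain `C[N-:1][N+:3]#[C:4]CCC(=O)OC`: C4 is drawn with a triple bond to N3, N3 bears a formal positive charge, and N1 bears a formal negative charge and keeps its methyl group. The ester group and the two methylene units appear unaltered on both sides of the drawing.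

Several things stay open from the drawing alone. How high is the barrier to this step? Where along the path does the transition state lie? Does the path run in a single stage? And do C4-N7 and N1-N2 change together or one after the other? A drawing of the two ends answers none of these; the path itself has to be followed from the reactant end to the product end.

Two conventions apply from here on. The level is B3LYP-D3(BJ)/def2-SVP in the gas phase and the energies are given in electronic energy, unless something else is named; a barrier is counted from the minimum at the reactant end of the path. The charges are IAO charges and the bond orders are of Wiberg's kind, in the IAO basis.

The bonds to watch along the path are the two that tie the N2-N7 unit to the rest of the ring. In the calculation, 51% into the stretch of the path in which the bonds change, the electronic energy at B3LYP-D3(BJ)/def2-SVP in the gas phase stands at 44.4 kcal/mol above the minimum at the reactant end of the path; C4-N7 is 1.74 Å long (bond order 0.63), N1-N2 is 2.07 Å long (0.43).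

The next thing to locate is the top of the barrier. The transition state lies at 57% of the stretch of the path in which the bonds change, and judged by how far the bond changes have come, the transition state is late. The path runs in one stage. The climb to the transition state comes out as a barrier in electronic energy above the minimum at the reactant end of the path at B3LYP-D3(BJ)/def2-SVP in the gas phase that comes to 45.0 kcal/mol, set beside a barrier in electronic energy above the minimum at the reactant end of the path at ωB97M-V/def2-TZVP//B3LYP-D3(BJ)/def2-SVP in the gas phase that comes to 51.8 kcal/mol.

The timing of the two ring bonds comes next: C4-N7 reaches half of its change at 49% of the stretch of the path in which the bonds change, and N1-N2 reaches half of its change at 34% of that stretch.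

Past the transition state, attention returns to the same two bonds, which link the N2-N7 unit to C4 and to N1. Along this part of the path, 98% into the stretch of the path in which the bonds change, the electronic energy at B3LYP-D3(BJ)/def2-SVP in the gas phase stands at 32.9 kcal/mol above the minimum at the reactant end of the path; C4-N7 is 2.44 Å long (bond order 0.08), N1-N2 is 2.49 Å long (0.09). At 98% of that stretch the path is not yet at its end: the energy there lies 7.1 kcal/mol above the minimum at the product end of the path. The step as a whole carries a reaction energy in electronic energy between the minima at the two ends of the path at B3LYP-D3(BJ)/def2-SVP in the gas phase that comes to 25.8 kcal/mol.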